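Two molecules, and to begin with, what sits where. In `O=[C:5]=[C:2](Cl)Cl` C5 carries the oxygen and C2 carries both chlorines, and these two atoms are joined by a double bond. In `CC[C:1]#[C:7]F` the triple bond joins C1 and C7: C1 carries the ethyl group and C7 carries the fluorine. That makes four reacting carbons, each with its own substituents.

The fork is a matter of pairing. Each alkyne carbon can go to C2 or to C5, and once one is placed, the other has its partner as well. One way is `O=[C:5]=[C:2](Cl)Cl.CC[C:1]#[C:7]F>>CC[C:1]1=[C:7](F)[C:5](=O)[C:2]1(Cl)Cl`: C2-C1 forms and C5-C7 forms, and the fluorine-bearing carbon lands on the carbonyl carbon. This is the lighter-group carbon to carbonyl carbon path, with `CCC1=C(F)C(=O)C1(Cl)Cl` on the product side. The other way is `O=[C:5]=[C:2](Cl)Cl.CC[C:1]#[C:7]F>>CC[C:1]1=[C:7](F)[C:2](Cl)(Cl)[C:5]1=O`: C2-C7 forms and C5-C1 forms, and the ethyl-bearing carbon lands on the carbonyl carbon. This is the heavier-group carbon to carbonyl carbon path, with `CC[C:1]1=[C:7](F)[C:2](Cl)(Cl)[C:5]1=O` on the product side. Both drawn products hold a four-membered ring. On either path C2-C5 drops to a single bond, and in the products C1 and C7 stand joined by a double bond. In one product the fluorine-bearing ring carbon sits next to the carbonyl carbon, in the other next to the carbon with the two chlorines.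

Open questions for these notes. At each transition state, how far apart are the atoms of each new bond, and how far has each bond come? Within a pair, does one bond run further than the other? How high is each barrier? And how do the two product sides compare in energy?

By bond order is meant the Wiberg bond order in the IAO basis, at B3LYP-D3(BJ)/def2-SVP.

Take the lighter-group carbon to carbonyl carbon path. Its saddle point shows lengths of 2.95 Å for C2-C1 and 1.92 Å for C5-C7 at the transition state of the lighter-group carbon to carbonyl carbon path. As for how far these two have come, C2-C1 stands at 6% of its change in bond order, while C5-C7 stands at 36% of its change in bond order.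

Now the heavier-group carbon to carbonyl carbon path. The optimised structure has lengths of 2.76 Å for C2-C7 and 1.67 Å for C5-C1 at the transition state of the heavier-group carbon to carbonyl carbon path. Here C2-C7 stands at 15% of its change in bond order, while C5-C1 stands at 62% of its change in bond order.

Next, the heights. What follows is electronic energy at ωB97M-V/def2-TZVP on geometries from B3LYP-D3(BJ)/def2-SVP in the gas phase, with each barrier counted from the separated molecules, wherever nothing else is named. As for the barriers themselves, from the heavier-group carbon to carbonyl carbon path to the lighter-group carbon to carbonyl carbon path the barrier in electronic energy above the separated molecules at ωB97M-V/def2-TZVP//B3LYP-D3(BJ)/def2-SVP in the gas phase goes down by 4.4 kcal/mol, from 17.9 kcal/mol to 13.5 kcal/mol. The lighter-group carbon to carbonyl carbon path is favoured over the heavier-group carbon to carbonyl carbon path, of the paths computed.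

With the energies in hand, back to the two saddle points. Where do they stand on their paths? The transition state is early in both paths. Within each pair of new bonds, which one has come further? C5-C7 is further along than C2-C1 at the transition state of the lighter-group carbon to carbonyl carbon path, and C5-C1 is further along than C2-C7 at the transition state of the heavier-group carbon to carbonyl carbon path. The distances speak to the same question. C2-C1 at the transition state of the lighter-group carbon to carbonyl carbon path, 2.95 Å, is longer than C5-C7, 1.92 Å. C5-C1 at the transition state of the heavier-group carbon to carbonyl carbon path, 1.67 Å, is shorter than C2-C7, 2.76 Å.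

Then the other end of each path: how do the two product sides compare? The reaction energy in electronic energy between the separate, relaxed molecules of the two sides at ωB97M-V/def2-TZVP//B3LYP-D3(BJ)/def2-SVP in the gas phase on the heavier-group carbon to carbonyl carbon path, -71.6 kcal/mol, and that on the lighter-group carbon to carbonyl carbon path, -71.4 kcal/mol, are about the same.

One further pair of barriers goes in these notes. The barrier in electronic energy above the separated molecules at B3LYP-D3(BJ)/def2-SVP in the gas phase on the heavier-group carbon to carbonyl carbon path, 10.8 kcal/mol, is higher than that on the lighter-group carbon to carbonyl carbon path, 8.3 kcal/mol.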